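Which bonds have to be made and broken in `CCC(C)(C)[C:6]#[CH:2].Cl[B:4](Cl)[Cl:5]>>CCC(C)(C)/[C:6](=[CH:2]/[Cl:5])[B:4](Cl)Cl`? The new ones are C6-B4 and C2-Cl5, and the one lost is B4-Cl5. The step drawn here, read from left to right, is a haloboration of an alkyne, boron and the halogen adding to one side over four centres. What are you looking at on the left? The first molecule, `[CH:2]#[C:6]C(C)(C)CC`, is a terminal alkyne, with its triple bond between C6 and C2. C2 bears a single hydrogen. C6 bears a quaternary carbon, and that carbon carries two methyl groups and an ethyl group. The partner, `Cl[B:4](Cl)[Cl:5]`, is boron trichloride: B4 bears three chlorine atoms, and Cl5 is one of them. And what is new on the right, in `CCC(C)(C)/[C:6](=[CH:2]/[Cl:5])[B:4](Cl)Cl`? C6-C2 is now a double bond. C6 bears the boron, with two chlorines left on B4, and C2 bears Cl5 beside its hydrogen. Across that double bond, as drawn, Cl5 and B4 stand cis to each other. Electronic energies in the gas phase, barriers from the separated molecules; both levels on geometries from B3LYP-D3(BJ)/def2-SVP. At B3LYP/def2-SVP this step's barrier is 23.4 kcal/mol, at B3LYP-D3(BJ)/def2-SVP 13.0 kcal/mol: a move by -10.4 kcal/mol. Of its class 53 steps are computed alike: for them that move has a median of -8.0 kcal/mol, and eight of ten lie between -10.4 kcal/mol and -6.1 kcal/mol: this step lies at the lower edge of that span. Take the barrier at B3LYP/def2-SVP of a next step computed alike and add the median of its class; the barrier at B3LYP-D3(BJ)/def2-SVP should lie within 2.4 kcal/mol of that: of the steps counted, eight of ten or more bear that out. On this step itself the barrier at B3LYP/def2-SVP lies 10.4 kcal/mol from the one at B3LYP-D3(BJ)/def2-SVP; the median added brings it to 15.4 kcal/mol, 2.4 kcal/mol away: within the allowance. The 53 steps counted include this step.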